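The bonds to name in `N#C[C:9]1(C#N)[CH2:1][N:2]1c1ccc(-c2ncco2)cc1>>N#C[C-:9](C#N)[N+:2](c1ccc(-c2ncco2)cc1)=[CH2:1]` are C9-C1, which breaks, and N2-C1, which rises to a double bond. C9 and N2 stay bonded, and the three-membered ring of the reactant is gone in the product. C9 carries two cyano groups, N2 carries a benzene ring with an oxazole ring on it, and the product has a formal minus charge on C9 and a formal plus charge on N2. The step drawn here, read from left to right, is a ring opening of an aziridine to an azomethine ylide.

How high is the barrier to this step? And when you quote it, which number do you mean? Energies are given in electronic energy at ωB97M-V/def2-TZVP//B3LYP-D3(BJ)/def2-SVP in the gas phase, unless something else is named, and a barrier is counted from the reactant at its lowest located minimum. On that footing you quote a barrier of 32.5 kcal/mol in electronic energy above the reactant at its lowest located minimum at ωB97M-V/def2-TZVP//B3LYP-D3(BJ)/def2-SVP in the gas phase.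

Now take the kinds of energy one at a time. Include zero-point energy and you have a barrier of 31.1 kcal/mol in electronic energy with zero-point energy above the reactant at its lowest located minimum at ωB97M-V/def2-TZVP//B3LYP-D3(BJ)/def2-SVP in the gas phase. Enthalpy brings a barrier of 31.1 kcal/mol in enthalpy above the reactant at its lowest located minimum at ωB97M-V/def2-TZVP//B3LYP-D3(BJ)/def2-SVP in the gas phase. Pass on to free energy and you reach a barrier of 30.9 kcal/mol in free energy (harmonic, 1 atm) above the reactant at its lowest located minimum at ωB97M-V/def2-TZVP//B3LYP-D3(BJ)/def2-SVP in the gas phase. What about the soft vibrations? The treatment of low modes after Grimme gives each vibration an entropy between that of a harmonic oscillator and that of a free rotor, the softer the vibration the closer to the rotor, while zero-point energy and enthalpy stay harmonic. With that treatment you get a barrier of 31.0 kcal/mol in free energy (low modes after Grimme, 1 atm) above the reactant at its lowest located minimum at ωB97M-V/def2-TZVP//B3LYP-D3(BJ)/def2-SVP in the gas phase. Then change the standard state, and the calculation has a barrier of 30.9 kcal/mol in free energy (harmonic, 1 M) above the reactant at its lowest located minimum at ωB97M-V/def2-TZVP//B3LYP-D3(BJ)/def2-SVP in the gas phase. The treatment of low modes on that standard state gives a barrier of 31.0 kcal/mol in free energy (low modes after Grimme, 1 M) above the reactant at its lowest located minimum at ωB97M-V/def2-TZVP//B3LYP-D3(BJ)/def2-SVP in the gas phase.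

Next, keep the geometries and vary the level. On the geometries optimised at B3LYP-D3(BJ)/def2-SVP, the saddle point's and those of the minima on both sides, the barrier in electronic energy above the reactant at its lowest located minimum in the gas phase comes to 24.3 kcal/mol at B3LYP-D3(BJ)/def2-SVP, 32.4 kcal/mol at M06-2X/6-311+G(d,p), 30.7 kcal/mol at ωB97X-D/6-311+G(d,p), 30.9 kcal/mol at ωB97X-D/def2-TZVP and 32.5 kcal/mol at ωB97M-V/def2-TZVP. Set each against the geometry's own level, one at a time. Here, going from B3LYP-D3(BJ)/def2-SVP to M06-2X/6-311+G(d,p)//B3LYP-D3(BJ)/def2-SVP, in electronic energy in the gas phase, raises the barrier, counted from the reactant at its lowest located minimum, by 8.1 kcal/mol. Next, going from B3LYP-D3(BJ)/def2-SVP to ωB97X-D/6-311+G(d,p)//B3LYP-D3(BJ)/def2-SVP, in electronic energy in the gas phase, raises the barrier, counted from the reactant at its lowest located minimum, by 6.4 kcal/mol. And then, going from B3LYP-D3(BJ)/def2-SVP to ωB97X-D/def2-TZVP//B3LYP-D3(BJ)/def2-SVP, in electronic energy in the gas phase, raises the barrier, counted from the reactant at its lowest located minimum, by 6.6 kcal/mol.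

What does a continuum around the molecule do to the number? Going from the gas phase to a conductor-like polarizable continuum model of acetonitrile at B3LYP-D3(BJ)/def2-SVP, in electronic energy, lowers the barrier, counted from the reactant at its lowest located minimum, by 1.8 kcal/mol. With the second model of that solvent, going from the gas phase to the SMD (solvation model based on density) continuum model of acetonitrile at B3LYP-D3(BJ)/def2-SVP, in electronic energy, lowers the barrier, counted from the reactant at its lowest located minimum, by 1.7 kcal/mol. Now you turn to the other solvent, where going from the gas phase to a conductor-like polarizable continuum model of toluene at B3LYP-D3(BJ)/def2-SVP, in electronic energy, moves the barrier, counted from the reactant at its lowest located minimum, by 0.9 kcal/mol, which counts as about the same. With its second model, going from the gas phase to the SMD (solvation model based on density) continuum model of toluene at B3LYP-D3(BJ)/def2-SVP, in electronic energy, lowers the barrier, counted from the reactant at its lowest located minimum, by 1.1 kcal/mol.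

Where does the step lead? The step shows a -1.0 kcal/mol reaction energy in electronic energy between the minima at the two ends of the path at B3LYP-D3(BJ)/def2-SVP in the gas phase. The path carries a 7.2 kcal/mol reaction energy in electronic energy between the minima at the two ends of the path at ωB97M-V/def2-TZVP//B3LYP-D3(BJ)/def2-SVP in the gas phase.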